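In the step `CC[S@@:3](=[O:1])[S:4][CH3:2]>>CC[S:3][OH:1].[S:4]=[CH2:2]`, which bonds change between the named atoms, and how far is its barrier corrected?

The ring in which the bonds change stands at the saddle point and has five atoms: H2, O1, S3, S4 and C2. The step drawn here, read from left to right, is a syn elimination of a thiosulfinate over five centres, giving a thiocarbonyl compound and a sulfenic acid.

The reactant `CC[S@@:3](=[O:1])[S:4][CH3:2]` has two sulfur atoms joined to each other. S3 is its stereocentre and bears an ethyl group, the doubly bonded O1 and S4. S4 bears S3 and the methyl carbon C2, and C2 carries H2 and two further hydrogens. H2-C2 breaks and H2-O1 forms. S4-S3 breaks as well. S3-O1 drops to a single bond, and C2-S4 rises to a double bond. The sulfenic acid `CC[S:3][OH:1]` now has the former H2 on O1 and a two-coordinate S3, and `[S:4]=[CH2:2]` has S4 as a terminal atom on the methylene carbon C2.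

The two barriers are taken from the reactant at its lowest located minimum; one level serves throughout, B3LYP-D3(BJ)/def2-SVP, for geometries and harmonic frequencies too; free energies are for an ideal gas at 1 atm, 298.15 K; in this class one molecule passes through the saddle point. Three terms lead from the electronic barrier to the free energy of activation: zero-point energy, thermal enthalpy, and minus the temperature times the entropy, each as a change. -2.8 kcal/mol: that is the correction of this step, whose barrier is 17.5 kcal/mol in electronic energy and 14.7 kcal/mol in free energy. 32 steps of the class are counted: their median correction is -3.3 kcal/mol, and four of five run from -3.8 kcal/mol to -2.8 kcal/mol; this step's correction lies at the upper end of that range. To estimate a further step of this class, take 3.3 kcal/mol off its electronic barrier and expect to be within 0.5 kcal/mol, as for at least four in five counted steps. For this step the median correction gives 14.2 kcal/mol, the computed barrier 14.7 kcal/mol: a gap of 0.5 kcal/mol, inside the margin. Oxidised sulfur needs a larger basis than def2-SVP. On the same geometries the more reliable ωB97M-V/def2-TZVP gives this step an electronic barrier of 28.1 kcal/mol.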